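The question: for the step `Brc1ccc(C[C:2]#[CH:4])cc1.C[B:3](Cl)[Cl:7]>>C[B:3](Cl)/[C:2](Cc1ccc(Br)cc1)=[CH:4]\[Cl:7]`, how high is the barrier, how long are the changing bonds at the transition state, and what does that transition state look like?

At the sight of these structures the forecaster thought that electron-poor boron would engage the alkyne pi system through its empty p orbital. As drawn, from left to right, this step is a haloboration of an alkyne, boron and the halogen adding to one side over four centres. Partner A is `[CH:4]#[C:2]Cc1ccc(Br)cc1`, which bears C2 and C4, and partner B is `C[B:3](Cl)[Cl:7]`, which bears B3 and Cl7. C2 carries the methylene group that joins it to the bromophenyl ring, and C4 carries one hydrogen. The ring has its bromine opposite that methylene group. Boron carries a methyl group and two chlorines, and Cl7 is one of these. As drawn, C2-B3 and C4-Cl7 form and B3-Cl7 breaks. In the drawn product, B3 keeps its methyl group and its other chlorine, and a double bond joins C2 and C4.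

The forecaster pictured one concerted four-centre motion in which the chlorine leaving boron would swing onto the far alkyne carbon. The forecaster reasoned that without a solvent to stabilise charge separation the concerted path through a rather symmetric four-membered ring should be preferred. The forecaster argued that the methyl group would reduce the Lewis acidity of boron slightly, so the barrier should sit a little above that of a fully chlorinated borane. The two remaining chlorines should still keep boron strongly electrophilic. The forecaster judged the bromophenyl ring to be a spectator behind its methylene group. At the transition state the boron-chlorine bond should be stretched yet unbroken, and the new carbon-boron bond should be partly formed and somewhat longer than its final value. Bond breaking and bond forming should stand at comparable progress, so the forecaster expected a central transition state. The forecaster guessed a figure for the barrier and for each of these two lengths.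

Turning to the calculation, the path has a single stage, and its saddle point carries a single imaginary frequency of 272i cm-1. Within that mode the motion is shared out: of the stretching of the three forming and breaking bonds in the imaginary mode, C4-Cl7 makes up 56%, of the stretching of the three forming and breaking bonds in the imaginary mode, C2-B3 makes up 29% and of the stretching of the three forming and breaking bonds in the imaginary mode, B3-Cl7 makes up 15%.

Now the energies. Unless something else is named, an energy here is an electronic energy at ωB97M-V/def2-TZVP on geometries from B3LYP-D3(BJ)/def2-SVP in the gas phase, and a barrier is counted from the separated molecules. The balance of the whole step is a -15.5 kcal/mol reaction energy in electronic energy between the separate, relaxed molecules of the two sides at ωB97M-V/def2-TZVP//B3LYP-D3(BJ)/def2-SVP in the gas phase. For the climb itself, the barrier in electronic energy above the separated molecules in the gas phase, always with the saddle point and the minima on both sides as optimised at B3LYP-D3(BJ)/def2-SVP, comes to 14.1 kcal/mol at B3LYP-D3(BJ)/def2-SVP, 23.6 kcal/mol at B3LYP/6-31G(d), 16.6 kcal/mol at M06-2X/6-31G(d), 14.8 kcal/mol at PBE0-D3(BJ)/def2-TZVP and 18.2 kcal/mol at ωB97M-V/def2-TZVP. The blind forecast of 15.0 kcal/mol for the barrier in electronic energy above the separated molecules at ωB97M-V/def2-TZVP//B3LYP-D3(BJ)/def2-SVP in the gas phase lies 3.2 kcal/mol under the calculated value.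

Bending the two molecules into their shapes at the saddle point costs an electronic distortion energy of partner A of 16.3 kcal/mol at B3LYP-D3(BJ)/def2-SVP in the gas phase and an electronic distortion energy of partner B of 28.5 kcal/mol at B3LYP-D3(BJ)/def2-SVP in the gas phase. Against that stands an electronic interaction energy of -30.8 kcal/mol between the two distorted partners at the transition state at B3LYP-D3(BJ)/def2-SVP in the gas phase.

The geometry comes next. The optimised saddle point has a C2-B3 distance of 1.73 Å at the transition state, and the path ends with a C2-B3 distance of 1.57 Å at the product end of the path. The blind forecast of 1.80 Å for C2-B3 at the transition state is 0.07 Å longer than the calculated value and counts as a hit. On the bond that breaks, the path opens with a B3-Cl7 distance of 1.77 Å at the reactant end of the path and reaches a B3-Cl7 distance of 1.97 Å at the transition state. The forecast of 2.15 Å for B3-Cl7 is 0.18 Å longer than the calculated value. For the new bond to chlorine, the saddle point has a C4-Cl7 distance of 2.43 Å, and the path ends with a C4-Cl7 distance of 1.75 Å at the product end of the path.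

What remains is how far each bond has come. The bond orders are of Wiberg's kind, in the IAO basis and the charges are IAO charges, at B3LYP-D3(BJ)/def2-SVP. The saddle point carries a bond order of 0.62 for C2-B3 at the transition state, a bond order of 0.25 for C4-Cl7 and a bond order of 0.78 for B3-Cl7. The link between the two alkyne carbons shows a bond order of 2.19 for C2-C4. In terms of progress, C2-B3 stands at 63% of its change in bond order, C4-Cl7 stands at 24% of its change in bond order and B3-Cl7 stands at 36% of its change in bond order. At the transition state, C2-B3 is further along than C4-Cl7, and at the transition state, B3-Cl7 is less advanced than C2-B3. The four-membered ring is thus less symmetric than the forecaster expected, and C2-B3 and B3-Cl7 stand further apart in progress than forecast. The three forming and breaking bonds have made 41% of their change in bond order on average at the transition state. The blind forecast that the transition state would be central holds: the saddle point is central.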